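How far does the barrier of this step depend on the calculation behind it, and what do I allow for on the next step of its class?

Let us start with the drawing, which shows boron on a carbon next to a ketone: `CO[B:9](OC)[CH2:3][C:8](COC(C)=O)=[O:4]>>CO[B:9](OC)[O:4][C:8](COC(C)=O)=[CH2:3]`. The step drawn here, read from left to right, is a 1,3-shift of boron from carbon to oxygen in an alpha-boryl ketone.

Take the reactant atom by atom. B9 is a three-coordinate boron: it carries two methoxy groups through their oxygen atoms, and its third bond goes to C3. C3 is a methylene carbon: beside its two hydrogens it has B9 on one side and C8 on the other. C8 is the ketone carbon, double-bonded to O4. Its third neighbour lies outside the reacting atoms: a methylene carbon that carries an acetate group through the ester oxygen, with the ester carbonyl and its methyl at the end of that arm. O4 has no other bond in the reactant, and the four reacting atoms form an open chain: B9, C3, C8, O4.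

Four bonds change between these atoms. B9-O4 forms, a new bond between the boron and the ketone oxygen. B9-C3 breaks. C3-C8 rises to a double bond, and C8-O4 drops to a single bond. The methoxy groups on boron and the acetate arm on C8 stand unchanged on both sides of the arrow, and no hydrogen changes its place.

In the product, `[CH2:3]=[C:8](COC(C)=O)[O:4][B:9](OC)OC`, B9 bears three oxygen atoms, O4 links C8 to boron, and C3 is a terminal methylene carbon double-bonded to C8.

Geometries from B3LYP-D3(BJ)/def2-SVP; on them electronic energies in the gas phase, barriers from the reactant at its lowest located minimum. Between B3LYP-D3(BJ)/def2-SVP and B3LYP-D3(BJ)/def2-TZVP this step's barrier moves by -0.2 kcal/mol: from 33.0 kcal/mol to 32.8 kcal/mol. The 50 steps of its class computed alike show +1.4 kcal/mol in the median for that change, eight of ten between +0.7 kcal/mol and +1.7 kcal/mol: this step lies under the lower end of that span. In eight of ten or more of these steps the class's median, added to the barrier at B3LYP-D3(BJ)/def2-SVP, gave the barrier at B3LYP-D3(BJ)/def2-TZVP to within 0.7 kcal/mol: on a next step of the class computed alike allow for that much. For this step the sum did not come within the allowance: 34.4 kcal/mol, 1.6 kcal/mol from its barrier at B3LYP-D3(BJ)/def2-TZVP; without the median added the miss is 0.2 kcal/mol; this step is itself among the 50 steps counted.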